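`FC(F)(F)[C:1]#[N+:6][O-:3].CO[C@H](C)[CH:2]=[O:4]`

Two bonds have to be made, C1-O4 and O3-C2, and none is broken outright, in the step drawn here: `FC(F)(F)[C:1]#[N+:6][O-:3].CO[C@H](C)[CH:2]=[O:4]>>CO[C@H](C)[C@H:2]1[O:3][N:6]=[C:1](C(F)(F)F)[O:4]1`. As drawn, from left to right, this step is a 1,3-dipolar cycloaddition of a nitrile oxide to a carbonyl group.

The left-hand partner is trifluoroacetonitrile oxide, `[O-:3][N+:6]#[C:1]C(F)(F)F`. It is a short chain of three atoms: C1 is triple-bonded to N6, and O3 is attached to N6. N6 carries the formal plus charge and O3 the formal minus charge. Besides N6, the only thing on C1 is the trifluoromethyl group. The other partner is an aldehyde, `CO[C@H](C)[CH:2]=[O:4]`. Its carbonyl carbon C2 bears one hydrogen and is double-bonded to O4. Next to C2 stands a stereocentre with a methoxy group, a methyl group and a hydrogen. It is drawn as one enantiomer, and none of its own bonds changes in this step.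

A synthetic chemist looks at which end goes where. The two ends of the nitrile oxide meet the two ends of the carbonyl group: its oxygen O4 goes to the carbon C1, and its carbon C2 takes the oxygen O3. C1-N6 drops to a double bond, and O4-C2 drops to a single bond. No atom is lost, so the product holds every atom of both partners.

That product, `CO[C@H](C)[C@H:2]1[O:3][N:6]=[C:1](C(F)(F)F)[O:4]1`, has a new five-membered ring of C2, O3, N6, C1 and O4, and it carries no formal charges. C1 now bears O4 beside its trifluoromethyl group. C2 now bears two oxygens, O3 and O4, beside its hydrogen and side chain, which makes it a new stereocentre, drawn with one configuration.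

Geometries from B3LYP-D3(BJ)/def2-SVP; on them electronic energies in the gas phase, barriers from the separated molecules. This step's barrier is 18.1 kcal/mol at B3LYP/def2-SVP and 11.6 kcal/mol at B3LYP-D3(BJ)/def2-SVP: it moves by -6.5 kcal/mol. Its class, 53 steps computed alike, has a median of -5.5 kcal/mol for that change, with eight of ten from -6.6 kcal/mol to -4.8 kcal/mol: this step lies inside that span. Add the class's median to a barrier at B3LYP/def2-SVP: in eight of ten or more of these steps the sum lay within 1.1 kcal/mol of the barrier at B3LYP-D3(BJ)/def2-SVP; on a next step of the class allow for as much. For this step the sum is 12.6 kcal/mol and the barrier at B3LYP-D3(BJ)/def2-SVP 11.6 kcal/mol: 1.0 kcal/mol apart, within the allowance; without the median added the miss is 6.5 kcal/mol; this step is one of the 53 steps counted.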